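One drawing, and a first thought about its sulfinyl oxygen: `CC(C)[CH2:4][S:2][S@:7](C)=[O:1]>>CC(C)[CH:4]=[S:2].C[S:7][OH:1]`. The forecaster reasoned that O1 would act as an internal base and take H4 from C4. Reading the drawing from a chemist's side of the bench, C4 is bonded to S2 and carries H4. S2 is bonded to S7, and S7 bears a methyl group and O1. Across the arrow, H4-O1 forms, and H4-C4 and S2-S7 break. C4-S2 rises to a double bond, and S7-O1 drops to a single bond. H4, C4, S2, S7 and O1 are the five atoms of the reacting ring.

The step drawn here, read from left to right, is a syn elimination of a thiosulfinate over five centres, giving a thiocarbonyl compound and a sulfenic acid.

The forecaster reasoned that the long, weak S2-S7 bond would need little energy to stretch. It thought the sulfinyl oxygen a reasonably strong internal base. The forecaster argued that the isopropyl group on C4 would help the developing double bond. Against that, it expected a thiocarbonyl product with little to stabilise it. The step should then cost energy overall, and the forecaster judged that this cost would raise the transition state. The forecaster concluded that the barrier would be a balance of these effects.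

For the shape of the transition state, the hydrogen was expected to sit roughly midway between C4 and O1. The forecaster pictured H4-C4 stretched a good deal and H4-O1 already well formed. It assumed that the hydrogen transfer would keep pace with the cleavage of the sulfur-sulfur bond. With the cost of the step in view, it expected a central transition state.

Now to the calculation, and to energy. What follows is electronic energy at ωB97M-V/def2-TZVP on geometries from B3LYP-D3(BJ)/def2-SVP in the gas phase, with each barrier counted from the reactant at its lowest located minimum, wherever nothing else is named. For the whole step the calculation gives a 20.1 kcal/mol reaction energy at ωB97M-V/def2-TZVP//B3LYP-D3(BJ)/def2-SVP in the gas phase, in electronic energy, between the separate, relaxed molecules of the two sides. The path runs in one stage. Getting over the transition state takes a barrier of 27.2 kcal/mol at ωB97M-V/def2-TZVP//B3LYP-D3(BJ)/def2-SVP in the gas phase, in electronic energy, above the reactant at its lowest located minimum. The blind forecast of 31.0 kcal/mol for the barrier in electronic energy above the reactant at its lowest located minimum at ωB97M-V/def2-TZVP//B3LYP-D3(BJ)/def2-SVP in the gas phase came out 3.8 kcal/mol too high.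

A synthetic chemist wants to see the bonds next, one at a time, beginning with the one that holds the hydrogen to carbon. The optimised path has H4-C4 at 1.10 Å at the reactant end of the path, and the transition state has H4-C4 at 1.38 Å at the transition state. The forecast of 1.40 Å for H4-C4 came out 0.02 Å too long, which counts as a hit.

The oxygen side comes next. The path closes with H4-O1 at 0.98 Å at the product end of the path, and the transition state has H4-O1 at 1.22 Å at the transition state. The forecast of 1.25 Å for H4-O1 came out 0.03 Å too long, which counts as a hit.

The sulfur-sulfur link is the third of the bonds drawn as changing. Its two lengths are S2-S7 at 2.25 Å at the reactant end of the path and S2-S7 at 2.61 Å at the transition state. The ring of five atoms carries an angle H4-C4-S2-S7 of -3° at the transition state.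

Lengths alone leave open how much bonding remains between these atoms. For that question, the charges are IAO charges and the bond orders are of Wiberg's kind, in the IAO basis, at B3LYP-D3(BJ)/def2-SVP. The three bonds that form or break show H4-O1 with a bond order of 0.47 at the transition state, H4-C4 with a bond order of 0.42 and S2-S7 with a bond order of 0.40. The bond order of H4-C4 at the transition state, 0.42, and that of S2-S7, 0.40, are about the same. The two remaining links of the ring have C4-S2 with a bond order of 1.38 at the transition state and S7-O1 with a bond order of 1.09.

The charges can be read atom by atom. H4 carries 0.15 e on H4 at the reactant end of the path and 0.24 e on H4 at the transition state. O1 carries -0.80 e on O1 at the reactant end of the path and -0.64 e on O1 at the transition state. S7 carries 0.96 e on S7 at the reactant end of the path and 0.67 e on S7 at the transition state.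

The last question is how far each bond has come. H4-O1 stands at 55% of its change in bond order. H4-C4 stands at 57% of its change in bond order. S2-S7 stands at 51% of its change in bond order. On average the three forming and breaking bonds stand at 54% of their change in bond order. H4-C4 and H4-O1 are about equally far along at the transition state, and along the path H4-C4 and H4-O1 change together. As a single figure for the timing, the calculation has a synchronicity of 0.97 at the transition state. The blind forecast that the transition state would be central holds: the transition state is central.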